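The step `O=[C:9]([OH:6])[C:7](O)(O)C[CH:5]=[O:8]>>O[C:7]1(O)C[CH:5]1[OH:8].O=[C:9]=[O:6]` starts from a four-carbon chain with a carboxylic acid group at one end, an aldehyde group at the other, and two hydroxyl groups on the carbon next to the acid group. A class here gathers steps in which the same bonds change; in this step a carbon-carbon bond forms, a hydrogen-oxygen bond forms, a carbon-carbon bond breaks, a hydrogen-oxygen bond breaks, a carbon-oxygen single bond becomes a double bond and a carbon-oxygen double bond becomes a single bond; its fellow members are steps that start from one molecule, from two public data sets, recomputed here. For the class it counts which bonds change and which of them share an atom, nothing else in the molecule; no member has more than 10 non-hydrogen atoms. C9 is the carboxyl carbon: it bears a carbonyl oxygen, the hydroxyl oxygen O6 with its hydrogen H6, and a bond to C7. C7 bears two hydroxyl groups, and its fourth bond goes to the methylene carbon of the chain. That methylene group links C7 to C5, the aldehyde carbon, which bears one hydrogen and the carbonyl oxygen O8. O6-H6 breaks and H6 passes to O8, where the O8-H6 bond forms. C7-C9 breaks and C9-O6 rises to a double bond. In the same step C7-C5 forms and C5-O8 drops to a single bond. At the saddle point the reacting atoms C5, C7, C9, O6, H6 and O8 form a ring of six atoms. The products are carbon dioxide, built on C9, and a three-membered carbon ring made of C5, C7 and the methylene carbon, in which C5 now bears a hydroxyl group and one hydrogen. Gas phase, electronic energies, barriers from the minimum at the reactant end of the path; the geometries come from B3LYP-D3(BJ)/def2-SVP. From B3LYP-D3(BJ)/def2-SVP to ωB97M-V/def2-TZVP this step's barrier goes from 52.5 kcal/mol to 58.7 kcal/mol: by +6.2 kcal/mol. Among the 178 steps of its class computed alike the median move is +4.3 kcal/mol; between +1.9 kcal/mol and +7.0 kcal/mol lie eight of ten: this step lies inside that span. An estimate for a next step of the class computed alike: its barrier at B3LYP-D3(BJ)/def2-SVP and the class's median on top, 2.7 kcal/mol either way, for the barrier at ωB97M-V/def2-TZVP; eight of ten or more of the counted steps bear that out. Taken as it is, this step's barrier at B3LYP-D3(BJ)/def2-SVP misses the one at ωB97M-V/def2-TZVP by 6.2 kcal/mol; the sum with the median, 56.8 kcal/mol, is 1.9 kcal/mol off, within the allowance. The 178 steps counted include this step.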